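`CC(C)(C)[N:7]=[N+:1]=[N-:5].C[C:6]#[C:3]Br>>CC(C)(C)[n:7]1[n:1][n:5][c:3](Br)[c:6]1C`

`O=S(=O)(c1ccccc1)[N:7]=[N+:1]=[N-:5].C[C:6]#[C:3]Br>>C[c:6]1[n:7](S(=O)(=O)c2ccccc2)[n:1][n:5][c:3]1Br`

Read from left to right, both reactions drawn here are of one class: each is a 1,3-dipolar cycloaddition of an azide to an alkyne.

The alkyne is the same in the tert-butyl member and the phenylsulfonyl member: a carbon-carbon triple bond, C6-C3, with a methyl group on C6 and bromine on C3. The azide chain is common to both as well: three nitrogens in a row, N7, N1 and N5, with the positive formal charge drawn on N1 and the negative one on N5.

Bonds, for both members at once: two bonds form, N7-C6 and N5-C3. So the two ends of the azide chain each bond to one alkyne carbon, and a five-membered ring closes, running N7, N1, N5, C3, C6. No bond breaks as drawn. N1-N5, a double bond in the azide, and C6-C3, the triple bond of the alkyne, both stay on as ring bonds.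

The one changed group sits on N7. In the tert-butyl member it is a tert-butyl group, attached through its central carbon. In the phenylsulfonyl member it is a phenylsulfonyl group, attached through sulfur, which also carries two oxygens and a phenyl ring. N7 is itself a reacting atom, the one that takes on the new bond to C6, so the changed group stands directly on an atom that gains a bond.

Products: neutral five-membered rings of three nitrogens and two carbons, with methyl on C6, bromine on C3, and nothing on N1 or N5. N7 carries tert-butyl in the tert-butyl member and phenylsulfonyl in the phenylsulfonyl member.

Either member's barrier starts from the separated molecules; the numbers compared are electronic energies in the gas phase; no lower barrier is named where the two lie within 1.0 kcal/mol; no structure is optimised anew for either level: the geometries are those of B3LYP-D3(BJ)/def2-SVP.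

At B3LYP/def2-SVP the calculation gives 24.8 kcal/mol for the tert-butyl member and 22.1 kcal/mol for the phenylsulfonyl member: the phenylsulfonyl member has the lower one, by 2.7 kcal/mol.

The tert-butyl member comes to a barrier of 17.6 kcal/mol at B3LYP-D3(BJ)/def2-SVP, the phenylsulfonyl member to one of 15.2 kcal/mol; the gap is 2.4 kcal/mol, and the lower barrier is the phenylsulfonyl member's.

The barriers move by -7.2 kcal/mol for the tert-butyl member and by -6.9 kcal/mol for the phenylsulfonyl member between B3LYP/def2-SVP and B3LYP-D3(BJ)/def2-SVP; taken as the phenylsulfonyl member's barrier less the tert-butyl member's, the gap is -2.7 kcal/mol at B3LYP/def2-SVP and -2.4 kcal/mol at B3LYP-D3(BJ)/def2-SVP, a move of 0.3 kcal/mol.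

Over 420 counted pairs, made of 327 reactions of this class, barriers move by 6.4 kcal/mol in the median, gaps by 0.6 kcal/mol, each taken without its sign; in eight of ten pairs the gap moves by 1.4 kcal/mol at most; 213 of the pairs have a gap that is called at B3LYP/def2-SVP: at B3LYP-D3(BJ)/def2-SVP the order is kept in 163 of these, turned round in 7 and too close to call in 43; the count holds this pair too.

When a further pair of the class is taken up, what the gap is at B3LYP/def2-SVP serves as the estimate at B3LYP-D3(BJ)/def2-SVP, and 1.4 kcal/mol is what eight of ten keep within; the barriers themselves move at least twice as far: 6.4 kcal/mol in the median against 0.6 kcal/mol; these numbers are on the change of level alone, not on how true either level is.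

The gap of this pair moves by 0.3 kcal/mol, which lies within the 1.4 kcal/mol of eight in ten; the order of the two holds, with the phenylsulfonyl member the lower at B3LYP/def2-SVP as at B3LYP-D3(BJ)/def2-SVP.

How often such an estimate holds was counted on some computed cases of the class; for further cases it may hold less often.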